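Let us put both partners on the board and read them as drawn. One is `C=CC[N+:2](=[CH2:4])[O-:5]`. N2 carries the formal positive charge and an allyl group, it is double-bonded to the methylene carbon C4, and it is singly bonded to O5, which carries the formal negative charge. The other is `C[C:9]#[C:1]C=O`. Here C9 and C1 are joined by a triple bond, C9 bears a methyl group and C1 bears the aldehyde group.

The product is `C=CC[N:2]1[CH2:4][C:1](C=O)=[C:9](C)[O:5]1`, a ring of five atoms as drawn: N2, C4, C1, C9 and O5. So the methylene carbon ends up next to the carbon with the aldehyde group, and the oxygen ends up next to the carbon with the methyl group. In the list of bonds, C4-C1 forms and O5-C9 forms. C4-N2 drops to a single bond. C1-C9, drawn triple in the alkyne, is drawn double in the ring. The allyl group and the aldehyde group are drawn unchanged on both sides.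

What do we want to know? Where on the path does the transition state lie? How high is it? How do the two new bonds stand relative to each other along the way? Does the path pass through one stage or through several?

We write our conventions in the corner of the board: bond orders are Wiberg bond orders in the IAO basis and charges are IAO charges, and what follows is electronic energy at B3LYP-D3(BJ)/def2-SVP in the gas phase wherever nothing else is named, with each barrier counted from the complex of the two partners.

We begin with the overall form, and there the path runs in one stage. For the location of the top, the transition state lies at 37% of the stretch of the path in which the bonds change, and judged by how far the bond changes have come, the transition state is early. At that top the reacting atoms form a ring of five atoms. For the height, the calculation finds a barrier of 12.3 kcal/mol in electronic energy above the complex of the two partners at B3LYP-D3(BJ)/def2-SVP in the gas phase. Right beside it, on the same geometry, we write a barrier of 14.4 kcal/mol in electronic energy above the complex of the two partners at ωB97M-V/def2-TZVP//B3LYP-D3(BJ)/def2-SVP in the gas phase.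

Now we walk past the top and look at the two gaps that are closing, carbon to carbon and oxygen to carbon. Our stop there is this one: 48% into the stretch of the path in which the bonds change, the electronic energy at B3LYP-D3(BJ)/def2-SVP in the gas phase stands at 9.8 kcal/mol above the complex of the two partners; C4-C1 is 2.14 Å long (bond order 0.45), O5-C9 is 1.80 Å long (0.58).

How do the two new bonds stand on the question of timing? For the carbon-carbon contact, C4-C1 reaches half of its change at 52% of the stretch of the path in which the bonds change. For the oxygen-carbon contact, O5-C9 reaches half of its change at 48% of that stretch.

What remains is the product end. There we look at the same two distances once more, and at where the energy has arrived relative to our zero. In the computed path, 98% into the stretch of the path in which the bonds change, the electronic energy at B3LYP-D3(BJ)/def2-SVP in the gas phase stands at 34.1 kcal/mol below the complex of the two partners; C4-C1 is 1.53 Å long (bond order 0.96), O5-C9 is 1.38 Å long (1.04).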